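`Br[C:2]#[N+:4][O-:1].COC(=O)C1=CC(=O)[CH:7]=[CH:3]C1=O`

Bromine sits directly on C2 of the nitrile oxide `Br[C:2]#[N+:4][O-:1]`, and C2 has nothing else on it but its triple bond to N4. N4 holds the formal plus charge; O1, at the end of the chain, holds the formal minus. The partner is a benzoquinone with a methyl ester on one ring carbon: `COC(=O)C1=CC(=O)[CH:7]=[CH:3]C1=O`. The double bond that reacts is C3-C7, the ring's double bond without the ester, with a single hydrogen on each carbon. C3 and C7 each have a ring carbonyl right beside them. The two ends differ one atom out from those carbonyls: past the carbonyl beside C3 comes the carbon holding the ester, and past the carbonyl beside C7 comes a ring carbon with a hydrogen. The nitrile oxide adds across C3-C7 with both its ends. Two bonds form, C2-C3 on the ester side of the ring and O1-C7 on the other side, and none breaks. C3-C7 drops to a single bond and C2-N4 drops to a double bond. The product `COC(=O)C1=CC(=O)[C@H:7]2[O:1][N:4]=[C:2](Br)[C@H:3]2C1=O` has a new ring of five atoms, made up of O1, N4, C2, C3 and C7, with bromine on C2, one hydrogen each on C3 and C7, and no formal charge left. Of this reaction's class 35 reactions are computed by us and summarised on a card (the numbers of one class's reactions, counted together); each is, as drawn, a 1,3-dipolar cycloaddition of a nitrile oxide to an alkene; these reactions all pair a nitrile oxide with a 2-substituted 1,4-benzoquinone; their size: 14 to 18 non-hydrogen atoms in all. All energies here are electronic, at ωB97M-V/def2-TZVP//B3LYP-D3(BJ)/def2-SVP in the gas phase, and a barrier is measured from the separated molecules. Half of the card's barriers lie under 8.8 kcal/mol, half over it; the middle eight tenths reach from 6.0 kcal/mol to 11.1 kcal/mol. On its own members, one left out at a time, the card's estimate errs by 1.9 kcal/mol on the mean and stays within two kcal/mol for 57% of them. The estimate for this reaction is 8.8 kcal/mol: the median of the members beside it. Computed for this reaction itself, the barrier is 6.3 kcal/mol. The range of eight in ten of the card's barriers has this one inside it. At 2.5 kcal/mol too high, the estimate's miss is larger than the card's mean error of 1.9 kcal/mol. At the saddle point, C2-C3 spans 2.09 Å to 2.20 Å over the card's middle eight tenths, is estimated at 2.14 Å and calculated at 2.21 Å; O1-C7 spans 2.16 Å to 2.37 Å over the card's middle eight tenths, is estimated at 2.26 Å and calculated at 2.32 Å.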